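`O=[N+]([O-])c1cccc([C:9]([CH:2]=[C:7]=[O:6])=[O:10])c1.C[C:8]#[C:1]C`

Notes to self on this step. Two bonds to make: O10-C8 and C7-C1. Bonds to break outright: none, as drawn. The whole thing: `O=[N+]([O-])c1cccc([C:9]([CH:2]=[C:7]=[O:6])=[O:10])c1.C[C:8]#[C:1]C>>C[c:8]1[o:10][c:9](-c2cccc([N+](=O)[O-])c2)[cH:2][c:7](=[O:6])[c:1]1C`. As drawn, from left to right, this step is a [4+2] cycloaddition of an alpha-oxoketene with an alkyne to a 4H-pyran-4-one.

Reading the left side: C9 carries the nitro-substituted benzene ring and the carbonyl oxygen O10. C2 bears one hydrogen and links C9 to C7, and C7 holds O6 in the ketene unit. The other molecule is the alkyne, with C8 and C1 joined by a triple bond and a methyl group on each. So the chain O10, C9, C2, C7 has two open ends, O10 and C7, and the alkyne offers C8 to O10 and C1 to C7.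

On the right, the new ring as drawn is six-membered, with one oxygen in it, and the two methyl groups stand on neighbouring ring carbons. O6 remains a carbonyl oxygen on C7. O10-C9 drops to a single bond, C9-C2 rises to a double bond, C2-C7 drops to a single bond, and C8-C1 drops to a double bond.

Convention for the path: what follows is electronic energy at B3LYP-D3(BJ)/def2-SVP in the gas phase wherever nothing else is named, with each barrier counted from the complex of the two partners. Likewise, bond orders are Wiberg bond orders in the IAO basis.

The atoms to watch along the path are O10, C8, C7 and C1. In the calculation, 2% into the stretch of the path in which the bonds change, the electronic energy at B3LYP-D3(BJ)/def2-SVP in the gas phase stands at 13.4 kcal/mol above the complex of the two partners; O10-C8 is 2.60 Å long (bond order 0.02), C7-C1 is 2.44 Å long (0.10).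

Where does the transition state lie? The transition state lies at 35% of the stretch of the path in which the bonds change. The climb to that saddle point comes out as a barrier of 20.8 kcal/mol in electronic energy above the complex of the two partners at B3LYP-D3(BJ)/def2-SVP in the gas phase. Beside it stands a barrier of 26.2 kcal/mol in electronic energy above the complex of the two partners at ωB97M-V/def2-TZVP//B3LYP-D3(BJ)/def2-SVP in the gas phase.

How far have the bond changes come at the transition state? Judged by how far the bond changes have come at the transition state, 28% on average (under 40% early, over 60% late), the transition state is early; the per cent of the stretch says where it lies on the way, which is another measure.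

Do C7-C1 and O10-C8 change together or one after the other? Along the path C7-C1 changes before O10-C8.

At what point of the stretch does each of the two reach the midpoint of its change? C7-C1 reaches half of its change at 37% of the stretch of the path in which the bonds change, and O10-C8 reaches half of its change at 69% of that stretch. The path has a single stage.

Back to O10-C8 and C7-C1 once more. On the computed path, 99% into the stretch of the path in which the bonds change, the electronic energy at B3LYP-D3(BJ)/def2-SVP in the gas phase stands at 17.5 kcal/mol below the complex of the two partners; O10-C8 is 1.48 Å long (bond order 0.96), C7-C1 is 1.49 Å long (1.01).

At 99% of that stretch the path is not yet at its end: the energy there lies 35.1 kcal/mol above the minimum at the product end of the path. The calculation gives a -52.6 kcal/mol reaction energy in electronic energy between the minima at the two ends of the path at B3LYP-D3(BJ)/def2-SVP in the gas phase.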